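`C[C:2](C)=[C:8]=O.CC(Cl)=[C:3]=[O:7]`

Two methyl groups sit on C2. C2 is joined by a double bond to C8, and C8 carries a doubly bonded oxygen of its own. In the other molecule a methyl group and a chlorine share one carbon. That carbon is joined by a double bond to C3, and C3 is joined by a double bond to O7. So C8 and C3 each carry two double bonds. I write the whole step down: `C[C:2](C)=[C:8]=O.CC(Cl)=[C:3]=[O:7]>>C/C(Cl)=[C:3]1\[C:2](C)(C)[C:8](=O)[O:7]1`

What can I read off it? The drawn product has a four-membered ring. Its ring atoms are C2, C3, C8 and O7. C3 keeps a double bond to the carbon with the methyl group and the chlorine, and that double bond stands outside the ring. C8 keeps its doubly bonded oxygen. C2 keeps its two methyl groups. C2-C3 forms. C8-O7 forms. C2-C8 drops to a single bond. C3-O7 drops to a single bond. I am sure of that much.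

As drawn, from left to right, this step is a [2+2] cycloaddition of two ketenes to a 4-alkylidene beta-lactone (the diketene type).

Now I start with what one would expect from the structures alone. The forecaster reasoned that the two methyl groups would push electron density onto C2. It concluded that C2 would be the nucleophilic end of its ketene. The forecaster argued that the chlorine would withdraw density and make C3 an eager electrophile. So C2 should attack C3 as the opening event. The forecaster expected negative charge to build on the chlorine-bearing fragment as that bond grew. O7 should then become an internal nucleophile toward C8, and C8-O7 should close second. The forecaster pictured a single saddle, and it expected two recognisable stages along the path. The saddle should sit near the middle of the path, with the ring still open. The forecaster judged that the chlorine-bearing ketene would lower the cost of the climb, and it guessed a definite figure for the barrier.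

Now I go to the calculation. I fix the terms straight away. Unless something else is named, an energy here is an electronic energy at B3LYP-D3(BJ)/def2-SVP in the gas phase, and a barrier is counted from the complex of the two partners. Bond orders are Wiberg bond orders in the IAO basis.

Two bonds are worth watching, C2-C3 and C8-O7. I pick a point on the way up and look at both.

26% into the stretch of the path in which the bonds change, the electronic energy at B3LYP-D3(BJ)/def2-SVP in the gas phase stands at 20.8 kcal/mol above the complex of the two partners; C2-C3 is 2.02 Å long (bond order 0.34), C8-O7 is 2.67 Å long (0.05).

I keep going toward the top. Where does it lie? The transition state lies at 40% of the stretch of the path in which the bonds change. Next, the position of the saddle as judged by the bonds. The blind forecast that the transition state would be central does not hold: judged by how far the bond changes have come, the transition state is early.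

How high is the top? The calculation gives a barrier of 23.0 kcal/mol in electronic energy above the complex of the two partners at B3LYP-D3(BJ)/def2-SVP in the gas phase. Beside it I set a barrier of 21.9 kcal/mol in electronic energy above the complex of the two partners at ωB97M-V/def2-TZVP//B3LYP-D3(BJ)/def2-SVP in the gas phase. On the height itself, the blind forecast of 23.0 kcal/mol for the barrier in electronic energy above the complex of the two partners at B3LYP-D3(BJ)/def2-SVP in the gas phase came out exactly right, which counts as a hit.

I take the next question. Do the two bonds change together or one after the other? I compare them at the saddle. At the transition state, C2-C3 is further along than C8-O7. Where does each one reach the middle of its change? C2-C3 reaches half of its change at 32% of the stretch of the path in which the bonds change. C8-O7 reaches half of its change at 69% of that stretch. Now the sequence. The blind forecast that C2-C3 would change before C8-O7 along the path holds: along the path C2-C3 changes before C8-O7. The forecast that the path would run in two stages does not hold: along the path the bonds change in one stage.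

I walk on past the top and look at the same two bonds once more.

99% into the stretch of the path in which the bonds change, the electronic energy at B3LYP-D3(BJ)/def2-SVP in the gas phase stands at 8.7 kcal/mol below the complex of the two partners; C2-C3 is 1.53 Å long (bond order 0.94), C8-O7 is 1.43 Å long (0.92). At 99% of that stretch the path is not yet at its end: the energy there lies 23.0 kcal/mol above the minimum at the product end of the path. The step has a -31.7 kcal/mol reaction energy in electronic energy between the minima at the two ends of the path at B3LYP-D3(BJ)/def2-SVP in the gas phase.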